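Start with the groups at the reacting atoms, as you can read them in the reaction as drawn: `O=[N+]([O-])c1cccc([CH2:6]/[CH:7]=[CH:5]\[CH:3]=[CH2:8])c1>>O=[N+]([O-])c1cccc(/[CH:6]=[CH:7]/[CH:5]=[CH:3]\[CH3:8])c1`. The step drawn here, read from left to right, is a [1,5]-sigmatropic hydrogen shift.

What does C6 carry in the reactant? It is a methylene carbon: it bears H6, a second hydrogen, the aromatic ring and C7. That ring has one substituent besides C6, a nitro group, and the nitro group stands meta to the ring carbon that holds C6. Where does the chain go from C6? C7 and C5 are joined by a double bond, drawn cis, so C6 and C3 stand on the same side of it. C5 is joined to C3 by a single bond, and C3 is joined to C8 by a double bond. C8 is the terminal methylene carbon of the chain, and C7, C5 and C3 each bear one hydrogen. The diene unit thus runs from C7 to C8, with C6 between it and the aromatic ring.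

Which bonds change? H6 passes from C6 to C8: the H6-C6 bond breaks and the H6-C8 bond forms. C6-C7 rises to a double bond, and so does C5-C3. C7-C5 drops to a single bond, and so does C3-C8.

What is new in the product? C6-C7 is a double bond drawn trans, standing directly on the aromatic ring, and C5-C3 is a double bond drawn cis. C6 now bears a single hydrogen, and C8 is a methyl carbon that holds the former H6.

On geometries from B3LYP-D3(BJ)/def2-SVP throughout: electronic energies in the gas phase, with barriers from the reactant at its lowest located minimum. 32.0 kcal/mol at B3LYP/def2-SVP, 31.1 kcal/mol at B3LYP-D3(BJ)/def2-SVP: this step's barrier moves by -0.9 kcal/mol between the two. That move has a median of -1.2 kcal/mol in its class (502 steps computed alike) and runs from -2.9 kcal/mol to +0.6 kcal/mol in eight of ten: this step lies inside that span. What to allow for on a next step of this class computed alike: 1.8 kcal/mol around the barrier at B3LYP/def2-SVP with the class's median added, as in eight of ten or more of these steps. Held against this step: the sum, 30.8 kcal/mol, lies 0.3 kcal/mol from the barrier at B3LYP-D3(BJ)/def2-SVP, 31.1 kcal/mol: inside the allowance.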